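The first thought on seeing these structures would be of how much the step stands to release. What is the step, exactly? Drawn with labels on the reacting atoms, it runs `C[C@@:5]12C(C3CC3)=[CH:6][C@@H:9]([N:4]=[N:8]1)[N:7]=[N:2]2>>C[c:5]1c(C2CC2)[cH:6][cH:9][n:4][n:8]1.[N:7]#[N:2]`.

As drawn, from left to right, this step is a retro-Diels-Alder loss of dinitrogen from the bicyclic adduct of an azine and an alkyne.

What is bonded to what on the left? C5 carries the methyl group and C9 carries a hydrogen, and both are bridgehead carbons of the bicycle. One bridge holds N8 and N4, another holds N2 and N7, and the remaining one holds C6 and the carbon bearing the cyclopropyl group. Each of the three bridges is drawn with a double bond between its two atoms. The two bonds that break are C5-N2 and N7-C9. N2 and N7 leave as dinitrogen. What stays behind on the right is a six-membered ring, with the methyl group and the cyclopropyl group on neighbouring carbons.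

How high should the climb be? The forecaster reasoned that the bicycle would give up a great deal on opening. It expected a very stable triple-bonded diatomic to leave. It also expected the remaining ring to become aromatic. The forecaster concluded that the driving force should be enormous. It reasoned that so strong a driving force should hold the barrier down.

Where on the path should the transition state lie? The forecaster concluded that a step with such a driving force should reach its transition state early. It pictured the departing nitrogen pair still within bonding distance of the carbons.

Should the two breaking bonds behave alike? The forecaster reasoned that they would differ. It expected the methyl group on C5 to stabilize positive or radical character as C5-N2 stretched. It expected no such help at the hydrogen-bearing C9. It expected C5-N2 to be the longer of the two at the transition state and N7-C9 to be the shorter.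

What lengths do the two bonds reach in the calculation? For the bond at the methyl-bearing carbon, the calculation puts C5-N2 at 1.53 Å at the reactant end of the path and C5-N2 at 1.69 Å at the transition state.

The forecast of 2.12 Å for C5-N2 is 0.43 Å longer than the calculated value.

At the hydrogen-bearing carbon, the optimised structures have N7-C9 at 1.52 Å at the reactant end of the path and N7-C9 at 1.68 Å at the transition state.

The forecast of 1.98 Å for N7-C9 is 0.30 Å longer than the calculated value.

Set side by side, C5-N2 at the transition state, 1.69 Å, and N7-C9, 1.68 Å, are about the same.

How high is the climb, then? Energies are given in electronic energy with zero-point energy at ωB97M-V/def2-TZVP//B3LYP-D3(BJ)/def2-SVP in the gas phase, unless something else is named, and a barrier is counted from the minimum at the reactant end of the path. Across the whole path the calculation arrives at a reaction energy in electronic energy with zero-point energy between the minima at the two ends of the path at ωB97M-V/def2-TZVP//B3LYP-D3(BJ)/def2-SVP in the gas phase that comes to -65.1 kcal/mol. The climb comes out as a barrier of 1.2 kcal/mol in electronic energy with zero-point energy above the minimum at the reactant end of the path at ωB97M-V/def2-TZVP//B3LYP-D3(BJ)/def2-SVP in the gas phase.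

The blind forecast of 12.0 kcal/mol for the barrier in electronic energy with zero-point energy above the minimum at the reactant end of the path at ωB97M-V/def2-TZVP//B3LYP-D3(BJ)/def2-SVP in the gas phase lies 10.8 kcal/mol over the calculated value.

What does the structure at the top of the climb look like? By bond order is meant the Wiberg bond order in the IAO basis, by charge the IAO charge, at B3LYP-D3(BJ)/def2-SVP. The two breaking bonds show a C5-N2 bond order of 0.70 at the transition state and an N7-C9 bond order of 0.72. The leaving pair has an N2-N7 bond order of 2.19. The nitrogen bridge that remains has an N4-N8 bond order of 1.83. Around the ring that stays, the computed structure has a C5-N8 bond order of 1.02, a C9-N4 bond order of 1.03 and a C9-C6 bond order of 1.09.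

How far along the path does all this stand? Along the path the bonds change in one stage. Along the path C5-N2 and N7-C9 change together, with a synchronicity of 0.99 at the transition state. C5-N2 and N7-C9 are about equally far along at the transition state. On average the two breaking bonds stand at 22% of their change in bond order at the transition state.

The blind forecast that the transition state would be early holds: the transition state is early.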